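You ask: if one saddle point is the top of the path, how can this step have several barriers?

The bonds to be made come straight from the drawing, `c1ccc([C:4]#[N+:8][CH2-:5])cc1.COC[C:3]#[N:1]>>COC[C:3]1=[N:1][CH2:5][N:8]=[C:4]1c1ccccc1`: C4-C3 forms and C5-N1 forms, and nothing is drawn as breaking. The triple bonds C3-N1 and C4-N8 each drop to a double bond. In `c1ccc([C:4]#[N+:8][CH2-:5])cc1`, N8 bears the formal positive charge, C5 bears the formal negative charge, and C4 carries the phenyl ring. In `COC[C:3]#[N:1]`, C3 carries the methoxymethyl chain. The product `COCC1=NCN=C1c1ccccc1` holds a five-membered ring. As drawn, from left to right, this step is a 1,3-dipolar cycloaddition of a nitrile ylide to a nitrile.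

Now let us set out what is open. How high does the saddle point stand? From which starting point is that height counted? And how far does the answer move when the geometries stay and the method for the energy changes?

Our convention is this: unless something else is named, an energy here is an electronic energy at ωB97M-V/def2-TZVP on geometries from B3LYP-D3(BJ)/def2-SVP in the gas phase, and a barrier is counted from the separated molecules. On that footing the step has a barrier in electronic energy above the separated molecules at ωB97M-V/def2-TZVP//B3LYP-D3(BJ)/def2-SVP in the gas phase that comes to 5.0 kcal/mol.

Now look at the start of the path. The two molecules can also meet in a complex, and this minimum at the reactant end is a starting point of its own. The same saddle point shows a barrier in electronic energy above the complex of the two partners at ωB97M-V/def2-TZVP//B3LYP-D3(BJ)/def2-SVP in the gas phase that comes to 11.6 kcal/mol. The top of the path stays where it was, and the zero is what has changed. How far apart do the two zeros lie at the level of the geometries? Counted from the complex of the two partners the barrier in electronic energy at B3LYP-D3(BJ)/def2-SVP in the gas phase is 7.8 kcal/mol higher than counted from the separated molecules. Keep basis-set superposition in mind: with a double-zeta basis, partners that sit close use each other's basis functions, so the complex and the saddle point both come out a few kcal/mol too low relative to the separated molecules.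

Next, keep every geometry as it is and change the level alone. Set side by side, the barrier in electronic energy above the separated molecules in the gas phase, always with the saddle point and the minima on both sides as optimised at B3LYP-D3(BJ)/def2-SVP, comes to 2.1 kcal/mol at B3LYP-D3(BJ)/def2-SVP, 5.0 kcal/mol at M06-2X/6-311+G(d,p), 6.4 kcal/mol at ωB97X-D/def2-TZVP and 5.0 kcal/mol at ωB97M-V/def2-TZVP. Now take two of these against the level that produced the geometries. In electronic energy in the gas phase, the change from B3LYP-D3(BJ)/def2-SVP to M06-2X/6-311+G(d,p)//B3LYP-D3(BJ)/def2-SVP raises the barrier, counted from the separated molecules, by 2.9 kcal/mol. The other comparison has the same form: in electronic energy in the gas phase, the change from B3LYP-D3(BJ)/def2-SVP to ωB97X-D/def2-TZVP//B3LYP-D3(BJ)/def2-SVP raises the barrier, counted from the separated molecules, by 4.3 kcal/mol.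

Last, where does the step lead? It leads to the closed ring. The step shows a -53.1 kcal/mol reaction energy in electronic energy between the minima at the two ends of the path at B3LYP-D3(BJ)/def2-SVP in the gas phase. It also shows a -56.9 kcal/mol reaction energy in electronic energy between the minima at the two ends of the path at ωB97M-V/def2-TZVP//B3LYP-D3(BJ)/def2-SVP in the gas phase.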